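Look first at what sits on the reacting atoms in `[CH2:2]=[S+:1][O-:9].CO/[CH:4]=[CH:6]/C=O>>CO[C@@H:4]1[O:9][S:1][CH2:2][C@H:6]1C=O`. C4 carries a methoxy group and C6 carries a formyl group, and a double bond joins these two carbons. On the other partner, C2 is a methylene end doubly bonded to S1, and S1 carries O9. Two new bonds form, C2-C6 and O9-C4, and a ring of five atoms closes: C4, O9, S1, C2 and C6. C6-C4 drops to a single bond, and so does C2-S1.

The step drawn here, read from left to right, is a 1,3-dipolar cycloaddition of a sulfine (a thiocarbonyl oxide) to an alkene.

From the structures the forecaster took C2 to be the nucleophilic end of the dipole, probably mistakenly, as in a sulfine that end is normally the oxygen. The forecaster reasoned that the methoxy group would enrich C6, and that, on this view of the dipole, pairing C2 with C6 would be an electronic mismatch. It thought that this supposed mismatch and a modest dipole would decide the height of the barrier. The forecaster reasoned that trading a carbon-sulfur pi bond and a carbon-carbon pi bond for two new single bonds would release energy. It argued that the weak sulfur-oxygen bond of the product and the lost charge delocalization of the sulfine would hold that release back.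

To put energies on this, energies are given in electronic energy at ωB97M-V/def2-TZVP//B3LYP-D3(BJ)/def2-SVP in the gas phase, unless something else is named, and a barrier is counted from the separated molecules. This step's numbers are for its exo transition state. The calculation gives a barrier of 17.0 kcal/mol in electronic energy above the separated molecules at ωB97M-V/def2-TZVP//B3LYP-D3(BJ)/def2-SVP in the gas phase. The blind forecast of 20.0 kcal/mol for the barrier in electronic energy above the separated molecules at ωB97M-V/def2-TZVP//B3LYP-D3(BJ)/def2-SVP in the gas phase came out 3.0 kcal/mol too high.

Bare electronic energy is only the first way to state this climb. Next in line stands a barrier of 18.4 kcal/mol in electronic energy with zero-point energy above the separated molecules at ωB97M-V/def2-TZVP//B3LYP-D3(BJ)/def2-SVP in the gas phase. The enthalpy of activation is the heat that has to go in to reach the saddle point at constant pressure. For that quantity the saddle point stands at a barrier of 17.7 kcal/mol in enthalpy above the separated molecules at ωB97M-V/def2-TZVP//B3LYP-D3(BJ)/def2-SVP in the gas phase. Moving on, the same saddle point shows a barrier of 30.8 kcal/mol in free energy (harmonic, 1 atm) above the separated molecules at ωB97M-V/def2-TZVP//B3LYP-D3(BJ)/def2-SVP in the gas phase. Treating the low modes differently gives a barrier of 31.1 kcal/mol in free energy (low modes after Grimme, 1 atm) above the separated molecules at ωB97M-V/def2-TZVP//B3LYP-D3(BJ)/def2-SVP in the gas phase. Changing the standard state gives a barrier of 28.9 kcal/mol in free energy (harmonic, 1 M) above the separated molecules at ωB97M-V/def2-TZVP//B3LYP-D3(BJ)/def2-SVP in the gas phase. With both changes the figure is a barrier of 29.2 kcal/mol in free energy (low modes after Grimme, 1 M) above the separated molecules at ωB97M-V/def2-TZVP//B3LYP-D3(BJ)/def2-SVP in the gas phase.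

So far every count began at the separated molecules. The minimum at the reactant end of the path is a second starting point. Counted from there, the saddle point stands at a barrier of 21.6 kcal/mol in electronic energy above the complex of the two partners at ωB97M-V/def2-TZVP//B3LYP-D3(BJ)/def2-SVP in the gas phase. The same zero also gives a barrier of 24.7 kcal/mol in free energy (harmonic, 1 atm) above the complex of the two partners at ωB97M-V/def2-TZVP//B3LYP-D3(BJ)/def2-SVP in the gas phase. One more figure gives the gap between the two zeros. Counted from the complex of the two partners the barrier in electronic energy at B3LYP-D3(BJ)/def2-SVP in the gas phase is 7.9 kcal/mol higher than counted from the separated molecules. The depth of the complex is no sharp number here: in a double-zeta basis close partners borrow each other's basis functions, and that lowers both the complex and the transition state by a few kcal/mol against the separated molecules.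

Where does the step lead? The two sides show a reaction energy in electronic energy between the separate, relaxed molecules of the two sides at ωB97M-V/def2-TZVP//B3LYP-D3(BJ)/def2-SVP in the gas phase that comes to -33.9 kcal/mol. The blind forecast of -27.0 kcal/mol for the reaction energy in electronic energy between the separate, relaxed molecules of the two sides at ωB97M-V/def2-TZVP//B3LYP-D3(BJ)/def2-SVP in the gas phase came out 6.9 kcal/mol too high. The path shows a reaction energy in electronic energy between the minima at the two ends of the path at ωB97M-V/def2-TZVP//B3LYP-D3(BJ)/def2-SVP in the gas phase that comes to -28.7 kcal/mol. The same two ends also show a reaction energy in electronic energy between the minima at the two ends of the path at B3LYP-D3(BJ)/def2-SVP in the gas phase that comes to -33.5 kcal/mol.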